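Reading `COc1cccc(/[N:1]=[C:7](\C)[N-:6][N+:3]#[C:2]C)c1>>COc1cccc(-[n:1]2[c:2](C)[n:3][n:6][c:7]2C)c1` for the bonds to be made and broken, C2-N1 is the one that forms, and none breaks. The chain from C2 through N3 and N6 to C7 and N1 is drawn with a triple bond at C2-N3, a single bond at N6-C7 and a double bond at C7-N1. The formal charges stand on N3, plus, and on N6, minus, and the product carries none. N6-C7 gains double-bond character in the product, and C2-N3 and C7-N1 end up as ring bonds. The product carries a five-membered ring.

The step drawn here, read from left to right, is a ring closure of an N-imidoyl nitrile imine to a 4H-1,2,4-triazole.

Nothing so far says how high the saddle point on this path stands. Which kind of energy is meant when someone says "the barrier"? From which zero is it counted? How far does the number move when either choice changes?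

A number needs a convention behind it: what follows is electronic energy at ωB97M-V/def2-TZVP on geometries from B3LYP-D3(BJ)/def2-SVP in the gas phase wherever nothing else is named, with each barrier counted from the reactant at its lowest located minimum. For the saddle point of this step, the calculation finds a barrier in electronic energy above the reactant at its lowest located minimum at ωB97M-V/def2-TZVP//B3LYP-D3(BJ)/def2-SVP in the gas phase that comes to 3.9 kcal/mol.

That figure leaves the vibrations out. What has to be known next is where zero-point energy puts the saddle point. With it included, the computed value is a barrier in electronic energy with zero-point energy above the reactant at its lowest located minimum at ωB97M-V/def2-TZVP//B3LYP-D3(BJ)/def2-SVP in the gas phase that comes to 3.4 kcal/mol. Enthalpy is the next kind to ask about. Its value here is a barrier in enthalpy above the reactant at its lowest located minimum at ωB97M-V/def2-TZVP//B3LYP-D3(BJ)/def2-SVP in the gas phase that comes to 2.9 kcal/mol.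

The quantity that enters a rate expression is the reversible work, at fixed temperature and pressure, of bringing the reactant to the saddle point. For this free energy of activation, with every vibration treated as harmonic, the calculation arrives at a barrier in free energy (harmonic, 1 atm) above the reactant at its lowest located minimum at ωB97M-V/def2-TZVP//B3LYP-D3(BJ)/def2-SVP in the gas phase that comes to 4.4 kcal/mol. What happens when the low modes are handled after Grimme? That treatment yields a barrier in free energy (low modes after Grimme, 1 atm) above the reactant at its lowest located minimum at ωB97M-V/def2-TZVP//B3LYP-D3(BJ)/def2-SVP in the gas phase that comes to 3.9 kcal/mol. Does the standard state matter as well? The harmonic treatment there stands at a barrier in free energy (harmonic, 1 M) above the reactant at its lowest located minimum at ωB97M-V/def2-TZVP//B3LYP-D3(BJ)/def2-SVP in the gas phase that comes to 4.4 kcal/mol. The Grimme treatment there stands at a barrier in free energy (low modes after Grimme, 1 M) above the reactant at its lowest located minimum at ωB97M-V/def2-TZVP//B3LYP-D3(BJ)/def2-SVP in the gas phase that comes to 3.9 kcal/mol. One check on the shift itself remains. Going from electronic energy to free energy (low modes after Grimme, 1 M) at B3LYP-D3(BJ)/def2-SVP in the gas phase moves the barrier, counted from the reactant at its lowest located minimum, by 0.0 kcal/mol, which counts as about the same.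

The zero still needs examining. One molecule goes in, and the count so far starts from that molecule at its lowest located minimum. The path has a minimum of its own at its reactant end. The calculation places on this saddle point a barrier in electronic energy above the minimum at the reactant end of the path at ωB97M-V/def2-TZVP//B3LYP-D3(BJ)/def2-SVP in the gas phase that comes to 3.8 kcal/mol.

Where does the step lead? The step has a reaction energy in electronic energy between the minima at the two ends of the path at ωB97M-V/def2-TZVP//B3LYP-D3(BJ)/def2-SVP in the gas phase that comes to -59.4 kcal/mol. The same minima show a reaction energy in electronic energy between the minima at the two ends of the path at B3LYP-D3(BJ)/def2-SVP in the gas phase that comes to -52.5 kcal/mol.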